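A forecaster given this step could see the structures and the bonds that change, and it could see no computed number. The reaction as drawn is `c1cccc2c1cc(NC(c1ccc(S(=O)(=O)N(CCC)CCC)cc1)=O)[c:3]([O:2][C:9](C)([CH:6]=[CH2:7])C)[cH:1]2>>N(C1=Cc2c([C@H:1]([C:3]1=[O:2])[CH2:7][CH:6]=[C:9](C)C)cccc2)C(=O)c1ccc(S(N(CCC)CCC)(=O)=O)cc1`. The step is a Claisen shift of an allyl aryl ether. In the reactant O2 joins the ring carbon C3 to C9, a tertiary carbon that bears two methyl groups and the vinyl group C6-C7. In the product C7 is bonded to C1, which carries one hydrogen, and O2 is bonded to C3 alone. The new bond C7-C1 forms and C9-O2 breaks. C3-C1 turns into a single bond and O2-C3 rises to a double bond. C6-C9 turns into a double bond and C7-C6 falls to a single bond.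

The forecaster reasoned that attack at C1 would sacrifice only one ring of the naphthalene. It thought that C1 should have strong double-bond character. The forecaster judged the tertiary C9-O2 bond to be weak. It reasoned that the two methyl groups would stabilize the developing allyl fragment at that end. It thought that the unsubstituted C7 would pay little penalty in forming the new bond. These features should make the barrier lower than for a simple allyl phenyl ether. The forecaster expected C9-O2 to be well stretched at the transition state; it reasoned that the stabilized allyl end would let that bond break ahead of bond formation. It expected the new C7-C1 bond to be long there as well.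

OrbMol v2 (a neural network potential) yielded both energies and geometries. Throughout, barriers start from the reactant-side minimum, as gas-phase electronic energy. The step has a reaction energy that comes to -5.3 kcal/mol between the path's two minima. The climb itself comes out as a barrier of 26.2 kcal/mol, and the blind guess of 26.0 kcal/mol for the barrier was 0.2 kcal/mol too low. The path began from a single initial conformer.

Now the bonds. GFN2-xTB provided the bond orders, of Wiberg's kind. The two bonds drawn as forming and breaking show a bond order of 0.29 for C7-C1 at the saddle and a bond order of 0.30 for C9-O2. Around C3 the computation yields a bond order of 1.28 for C3-C1 and a bond order of 1.40 for O2-C3. Around C6 it has a bond order of 1.37 for C6-C9 and a bond order of 1.53 for C7-C6.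

The lengths come next. For the breaking bond the optimised reactant has C9-O2 of length 1.46 Å in the path's first minimum. Beside it stands C9-O2 measuring 2.08 Å at the saddle. The forecast of 2.35 Å for C9-O2 turned out 0.27 Å too long. For the forming bond the computation returns C7-C1 measuring 1.57 Å at the path's product end. Beside it stands C7-C1 measuring 2.24 Å in the transition state, and the guess of 2.55 Å for C7-C1 turned out 0.31 Å too long. The potential imitates ωB97M-V with def2-TZVPD. The energy of the saddle point was lowered by three tenths of a kcal/mol, a shift fitted to DFT on related steps.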